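The opening thought on seeing the two structures goes to what must join in `CC(=O)OC[C:4](=[C:1]=[O:7])[C:3](C)=[O:5].C[C:6]#[CH:8]>>CC(=O)OC[c:4]1[c:1](=[O:7])[cH:8][c:6](C)[o:5][c:3]1C`. The step drawn here, read from left to right, is a [4+2] cycloaddition of an alpha-oxoketene with an alkyne to a 4H-pyran-4-one. Partner A is `CC(=O)OC[C:4](=[C:1]=[O:7])[C:3](C)=[O:5]`, which bears C1, C3, C4, O5 and O7, and partner B is `[CH:8]#[C:6]C`, which bears C6 and C8. In partner A, C4 carries the acetoxymethyl group and joins the ketene carbon C1 and the acetyl carbon C3. C1 is double-bonded to O7, and C3 is double-bonded to O5. In partner B, C6 carries the methyl group and C8 carries the hydrogen of the terminal alkyne. Two bonds form, O5-C6 and C1-C8. In the product, O5 stands in the ring between C3 and C6, and C1 carries O7 as the ring carbonyl.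

The forecaster pictured a four-atom unit in partner A running from C1 through C4 and C3 to O5. Partner B would serve as the two-atom unit. The forecaster reasoned that O7 and the conjugated acetyl group made C1 the most electrophilic site of partner A. The electron-rich terminal carbon C8 should thus begin bonding to C1 well before O5 engages. O5 should close on C6 only as the ring tightens. The forecaster expected a quite asynchronous transition state. It expected the carbon-carbon bond to be the tighter one and the carbon-oxygen bond to be considerably longer. The step should be very exergonic, so the transition state should stand early on the path. The heavy-atom framework should then still resemble the separated partners. The forecaster judged alkynes to be sluggish two-atom partners compared with alkenes. The linear geometry of both the ketene and the alkyne would also have to be overcome. The forecaster reasoned that the translational entropy would already be paid in the complex of the two partners.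

How far apart do the reacting atoms stand at the saddle point? The carbon-carbon contact comes out with C1-C8 at 1.94 Å at the transition state, and the finished ring has C1-C8 at 1.46 Å at the product end of the path. The blind forecast of 2.20 Å for C1-C8 at the transition state came out 0.26 Å too long. On the oxygen side, the optimised structure has O5-C6 at 2.37 Å, and the finished ring has O5-C6 at 1.36 Å at the product end of the path. The blind forecast of 2.60 Å for O5-C6 at the transition state came out 0.23 Å too long.

Lengths alone leave open how far each bond has come, and a measure of bonding is needed for that. Here bond orders are Wiberg bond orders in the IAO basis and charges are IAO charges, at B3LYP-D3(BJ)/def2-SVP. The saddle point has C1-C8 with a bond order of 0.42 at the transition state and O5-C6 with a bond order of 0.11. C1-C8 has made 39% of its change in bond order, while O5-C6 has made 10% of its change in bond order. On average the two forming bonds stand at 24% of their change in bond order. As for the place of the saddle point on the path, the blind forecast that the transition state would be early holds: this is an early transition state. The path has a single stage, with a synchronicity of 0.41 at the transition state.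

The older bonds of both partners carry bond orders of their own. Inside partner A the calculation has C3-C4 with a bond order of 1.19 at the transition state, O5-C3 with a bond order of 1.64 and C4-C1 with a bond order of 1.39. The ketene end of partner A shows C1-O7 with a bond order of 1.88, and the triple bond of partner B shows C6-C8 with a bond order of 2.42.

The next question is which way electrons pass between the partners. Partner B has given up 0.23 e of charge at the transition state, and partner A has taken up 0.23 e of charge at the transition state. Among the orbitals, partner B offers the HOMO of partner B at -7.3 eV at B3LYP-D3(BJ)/def2-SVP, and partner A offers the LUMO of partner A at -1.6 eV at B3LYP-D3(BJ)/def2-SVP. The gap from the HOMO of partner A to the LUMO of partner B at B3LYP-D3(BJ)/def2-SVP, 8.2 eV, is larger than the gap from the HOMO of partner B to the LUMO of partner A at B3LYP-D3(BJ)/def2-SVP, 5.7 eV. At the atoms of the new bonds, the calculation has C6 with a charge of -0.01 e at the reactant end of the path and C6 with a charge of 0.14 e at the transition state. The ketene carbon has C1 with a charge of 0.50 e at the reactant end of the path and C1 with a charge of 0.42 e at the transition state.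

Energies come last. For these, barriers are counted from the complex of the two partners; unless something else is named they are given in free energy (harmonic, 1 M), in the gas phase, at ωB97M-V/def2-TZVP//B3LYP-D3(BJ)/def2-SVP. The cost of reshaping partner A appears as an electronic distortion energy of partner A of 26.1 kcal/mol at B3LYP-D3(BJ)/def2-SVP in the gas phase. Partner B, for its part, carries an electronic distortion energy of partner B of 7.8 kcal/mol at B3LYP-D3(BJ)/def2-SVP in the gas phase. Against these costs stands an electronic interaction energy of -15.2 kcal/mol between the two distorted partners at the transition state at B3LYP-D3(BJ)/def2-SVP in the gas phase. The step as a whole comes to a -47.6 kcal/mol reaction energy in free energy (harmonic, 1 M) between the minima at the two ends of the path at ωB97M-V/def2-TZVP//B3LYP-D3(BJ)/def2-SVP in the gas phase. One measure of the climb is a barrier in electronic energy above the separated molecules at B3LYP-D3(BJ)/def2-SVP in the gas phase that comes to 18.6 kcal/mol. The climb from the complex is a barrier in free energy (harmonic, 1 M) above the complex of the two partners at ωB97M-V/def2-TZVP//B3LYP-D3(BJ)/def2-SVP in the gas phase that comes to 29.4 kcal/mol. The blind forecast of 24.0 kcal/mol for the barrier in free energy (harmonic, 1 M) above the complex of the two partners at ωB97M-V/def2-TZVP//B3LYP-D3(BJ)/def2-SVP in the gas phase came out 5.4 kcal/mol too low.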